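In `c12c(C=CC(O1)(C)C)c1c([C@@H]3COc4cc(ccc4[C@@H]3O1)OC)[c:9]c2OC[CH:2]=[CH2:8]>>COc1ccc2[C@@H]3Oc4c5C=CC(C)(C)Oc5c5[c:9]([C@H:2]([CH2:8])CO5)c4[C@@H]3COc2c1`, C9 is an aromatic carbon carrying the open valence of the reactant. One of its ring neighbours bears the oxygen of an allyl ether, and the other bears a saturated ring carbon. On the allyl group, an oxygen-bound methylene carbon is attached to C2, and C2 is double-bonded to the terminal carbon C8. Beyond the oxygen-bearing ring carbon stands a carbon carrying the oxygen of the ring with the two methyl groups. The change drawn is a closure of a five-membered ring by an aryl radical on an allyl group. As drawn, C2-C9 forms and no bond breaks. C8-C2 turns into a single bond, and in the product C8 is a methylene carbon bearing the radical.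

The drawn structures alone give no length and no energy. How far apart are C2 and C9 at the saddle? And how does C8-C2 there compare with that bond on either side? The alkene bond enters with C8-C2 of length 1.32 Å at the path's reactant end. The calculation then has a C2-C9 length of 2.33 Å in the transition state, alongside C8-C2 measuring 1.34 Å at the saddle. For comparison, the new bond and the former double bond appear as C2-C9 measuring 1.52 Å at the path's end and C8-C2 measuring 1.48 Å in the path's last minimum.

What remains is the energy: how high is the barrier, and where does the step finish? For these numbers, gas-phase electronic energy is meant, measured from the reactant-side minimum. The source of the energies and coordinates is the neural network potential OrbMol v2. The ring closure has a 2.6 kcal/mol barrier. The calculation places the energy balance of the step at a -33.1 kcal/mol reaction energy, between the minima at either end. The path was followed from a single initial conformer. The potential was built to copy ωB97M-V with def2-TZVPD.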